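`O=C[C:3]([CH:9]=[CH2:7])=[N+:2]=[N-:6]`

A formyl group and a vinyl group share one carbon, C3, which also carries the diazo unit, with N2 bound to C3 and N6 at the terminus: `O=C[C:3]([CH:9]=[CH2:7])=[N+:2]=[N-:6]>>O=C[C:3]1=[CH:9][CH2:7][N:6]=[N:2]1`. As drawn, from left to right, this step is a 1,5-electrocyclisation of a vinyldiazo compound to a 3H-pyrazole. On the left stands an open chain: C3 links the formyl carbon, C9 and N2, and C9, with one hydrogen, is doubly bound to the terminal carbon C7, which bears two hydrogens. N2 carries a formal plus charge and N6 a formal minus charge. On the right stands a neutral five-membered ring holding two adjacent nitrogens. The one new bond is C7-N6, and it closes the ring. C7 is now a methylene carbon between C9 and N6. C7-C9 and C3-N2 each drop to a single bond, while C3-C9 rises to a double bond. No bond breaks as drawn, and both formal charges are gone. Reaction energies are differences between the reactant and the product, each at its lowest located minimum; all energies are electronic energies in the gas phase; the geometries come from B3LYP-D3(BJ)/def2-SVP and stay the same at both levels. At B3LYP-D3(BJ)/def2-SVP this step's reaction energy is 1.7 kcal/mol; at ωB97M-V/def2-TZVP it is -6.3 kcal/mol; the shift is -8.0 kcal/mol; so the reaction energy changes sign with the level. Over 97 counted steps of this class, the median shift is -6.7 kcal/mol, with eight of ten between -7.8 kcal/mol and -5.7 kcal/mol; among those counted, this step lies under that span. On a further step of the class, the class's rule gives its reaction energy at ωB97M-V/def2-TZVP as the one at B3LYP-D3(BJ)/def2-SVP less 6.7 kcal/mol, give or take 1.1 kcal/mol, as far as that span reaches from the median; such a margin covers the move from one level to the other and says nothing of the error left at the second. On this step: 1.7 kcal/mol less 6.7 kcal/mol gives -5.0 kcal/mol; the calculation at ωB97M-V/def2-TZVP has -6.3 kcal/mol, 1.3 kcal/mol away, outside the margin.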